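Start with the drawing: `C[N+:8](C)([C@@H:7](c1ccccc1Cl)[CH:1]=[CH2:2])[O-:6]>>C[N:8](C)[O:6][CH2:2]/[CH:1]=[CH:7]/c1ccccc1Cl`. On the left, N8 carries a formal plus charge, two methyl groups, O6 with a formal minus charge, and C7. Besides N8, C7 holds a hydrogen, a chlorophenyl ring with the chlorine on the ring carbon next to the point of attachment, and a vinyl group made of C1 and C2. C2 is the methylene end of that vinyl group, so it lies two bonds from C7. On the right, O6 is still on N8, which is now a neutral nitrogen with both methyl groups, and O6 has C2 as its new partner. Reading across: C2-O6 forms, C7-N8 breaks, C1-C7 rises to a double bond, and C2-C1 drops to a single bond. The stereocentre drawn at C7 is gone on the right, where the new double bond is drawn trans. Both sides hold the same atoms, so one molecule becomes an isomer of itself.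

As drawn, from left to right, this step is a [2,3]-Meisenheimer rearrangement of an allylic amine oxide.

Three things are open. How high is the saddle point between these two structures? Where does the product lie relative to the reactant? How far do those numbers differ from one level to another?

The saddle point and the minima on both sides were optimised at B3LYP-D3(BJ)/def2-SVP in the gas phase. Every other level below is a single-point energy on those structures. Energies are given in electronic energy at B3LYP-D3(BJ)/def2-SVP in the gas phase, unless something else is named, and a barrier is counted from the reactant at its lowest located minimum.

Begin with the geometry's own level. The climb from the amine oxide comes out as a barrier of 7.0 kcal/mol in electronic energy above the reactant at its lowest located minimum at B3LYP-D3(BJ)/def2-SVP in the gas phase. The two sides are separated by a reaction energy in electronic energy between the separate, relaxed molecules of the two sides at B3LYP-D3(BJ)/def2-SVP in the gas phase that comes to -16.7 kcal/mol.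

Now keep the functional and swap the basis set. Here the calculation gives a barrier of 8.0 kcal/mol in electronic energy above the reactant at its lowest located minimum at B3LYP-D3(BJ)/6-31G(d)//B3LYP-D3(BJ)/def2-SVP in the gas phase. For the two sides there is a reaction energy in electronic energy between the separate, relaxed molecules of the two sides at B3LYP-D3(BJ)/6-31G(d)//B3LYP-D3(BJ)/def2-SVP in the gas phase that comes to -16.5 kcal/mol. Going from B3LYP-D3(BJ)/def2-SVP to B3LYP-D3(BJ)/6-31G(d)//B3LYP-D3(BJ)/def2-SVP, in electronic energy in the gas phase, moves the barrier, counted from the reactant at its lowest located minimum, by 1.0 kcal/mol, which counts as about the same.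

Next, hold that basis set and change the functional. The saddle point now stands at a barrier of 15.1 kcal/mol in electronic energy above the reactant at its lowest located minimum at M06-2X/6-31G(d)//B3LYP-D3(BJ)/def2-SVP in the gas phase. Between reactant and product lies a reaction energy in electronic energy between the separate, relaxed molecules of the two sides at M06-2X/6-31G(d)//B3LYP-D3(BJ)/def2-SVP in the gas phase that comes to -16.5 kcal/mol. Going from B3LYP-D3(BJ)/def2-SVP to M06-2X/6-31G(d)//B3LYP-D3(BJ)/def2-SVP, in electronic energy in the gas phase, raises the barrier, counted from the reactant at its lowest located minimum, by 8.1 kcal/mol.

The remaining entry changes both functional and basis set. On the same structures, the saddle point has a barrier of 13.9 kcal/mol in electronic energy above the reactant at its lowest located minimum at ωB97X-D/6-311+G(d,p)//B3LYP-D3(BJ)/def2-SVP in the gas phase. The two sides come with a reaction energy in electronic energy between the separate, relaxed molecules of the two sides at ωB97X-D/6-311+G(d,p)//B3LYP-D3(BJ)/def2-SVP in the gas phase that comes to -12.9 kcal/mol. Going from B3LYP-D3(BJ)/def2-SVP to ωB97X-D/6-311+G(d,p)//B3LYP-D3(BJ)/def2-SVP, in electronic energy in the gas phase, raises the barrier, counted from the reactant at its lowest located minimum, by 6.9 kcal/mol.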